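Bonds to track by label in `O=[N+]([O-])/[CH:6]=[CH:7]/[CH:2]=[CH2:8].C1CC1[CH:9]=[O:3]>>O=[N+]([O-])[C@@H:6]1[CH:7]=[CH:2][CH2:8][O:3][C@H:9]1C1CC1`: C6-C9, C8-O3, C9-O3, C6-C7, C2-C8 and C7-C2.

The step drawn here, read from left to right, is a hetero-Diels-Alder reaction of a diene with a heterodienophile.

Left side, the diene: a four-carbon chain with double bonds C6-C7 and C2-C8, linked by the single bond C7-C2, with a nitro group on C6 and a methylene end at C8. Left side, the heterodienophile: cyclopropanecarbaldehyde, whose carbon-oxygen double bond is C9-O3, with a hydrogen and the cyclopropyl group on C9. Right side: one molecule, a six-membered ring of C6, C7, C2, C8, O3 and C9, with O3 as its one oxygen. New bonds: C6-C9 and C8-O3. No connection between two atoms is gone outright. C9-O3, C6-C7 and C2-C8 each drop to a single bond, and C7-C2 rises to a double bond. On the product side, C6 holds the nitro group, a hydrogen, C7 and C9, while C9 holds the cyclopropyl group, a hydrogen, O3 and C6. C8 is a ring methylene between C2 and O3. C6 and C9 are both drawn as stereocentres, and the nitro and cyclopropyl groups stand on neighbouring ring atoms.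

Both levels are run on one set of geometries, from B3LYP-D3(BJ)/def2-SVP; the comparison is of electronic energies in the gas phase; each reaction energy is taken between the separate, relaxed molecules of the two sides.

From B3LYP-D3(BJ)/def2-SVP to B3LYP-D3(BJ)/def2-TZVP this step's reaction energy goes from -22.8 kcal/mol to -14.8 kcal/mol; that is a shift of +8.0 kcal/mol.

Over 648 counted steps of this class, the shift has a median of +6.6 kcal/mol, eight of ten from +4.2 kcal/mol to +7.8 kcal/mol; this step, one of those counted, lies over that span.

With a further step of this class in hand, its reaction energy at B3LYP-D3(BJ)/def2-SVP plus 6.6 kcal/mol stands for the one at B3LYP-D3(BJ)/def2-TZVP, usually to within 2.4 kcal/mol, that span's farthest reach from its median; the margin is on the shift between the two levels alone, not on how accurate either level is.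

Applied to this step, the rule turns -22.8 kcal/mol into -16.2 kcal/mol (plus 6.6 kcal/mol), against -14.8 kcal/mol at B3LYP-D3(BJ)/def2-TZVP; the difference, 1.4 kcal/mol, is inside the margin; a step beyond the span's end nearer the median can still lie inside the margin, which is the span's longer side.

How often such an estimate holds was counted on some computed cases of the class; for further cases it may hold less often.

With the geometries unchanged, a better level, ωB97M-V/def2-TZVP, gives this step a reaction energy of -24.3 kcal/mol.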